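`F[B-:5](F)([CH2:1][CH:6]=[CH2:2])[N+:4](C1CCC1)=[CH2:8]`

C2-C8 has to be made and C1-B5 has to be broken in `F[B-:5](F)([CH2:1][CH:6]=[CH2:2])[N+:4](C1CCC1)=[CH2:8]>>F[B:5](F)[N:4](C1CCC1)[CH2:8][CH2:2][CH:6]=[CH2:1]`: what are the molecules at the two ends, and where does the barrier of this step stand in its class? As drawn, from left to right, this step is a transfer of the allyl group from boron to the imine carbon within the adduct of an allylborane with an imine, over a ring of six, giving an aminoborane. The reactant `[CH2:2]=[CH:6][CH2:1][B-:5](F)(F)[N+:4](=[CH2:8])C1CCC1` is one molecule with B5 and N4 bonded to each other, a formal negative charge on B5 and a formal positive charge on N4. B5 bears two fluorine atoms and, through C1, the allyl chain of C1, C6 and C2, whose double bond lies between C2 and C6. N4 bears a cyclobutyl group through one ring carbon and is doubly bonded to C8, a methylene end. In the product `[CH2:1]=[CH:6][CH2:2][CH2:8][N:4]([B:5](F)F)C1CCC1`, which has no formal charges, B5 has the two fluorine atoms and N4 as its three neighbours. N4 carries B5, the cyclobutyl group and C8. C8 is joined to C2, giving a butenyl chain on nitrogen with C1 as its terminal methylene. N4-C8 drops to a single bond, C2-C6 drops to a single bond, and C6-C1 rises to a double bond. The ring of the reacting atoms at the saddle point is a boat. Barriers are told in electronic energy, at B3LYP-D3(BJ)/def2-SVP; a barrier is counted from the reactant at its lowest located minimum; every structure stays as optimised in the gas phase; a solvent model changes the energy alone. In the gas phase this step's barrier is 13.7 kcal/mol; in a conductor-like polarizable continuum model of toluene it is 15.3 kcal/mol, and the shift is +1.6 kcal/mol. In the class as counted, 81 steps, a median shift of +1.2 kcal/mol is found, and a span of +0.5 kcal/mol to +1.8 kcal/mol for eight of ten; this step, itself counted, lies within that span. Where a further step of this class comes in, to get the barrier in the conductor-like model of toluene, add 1.2 kcal/mol to the one in the gas phase, plus or minus 0.7 kcal/mol, the span's greatest distance from the median; what the margin covers is the shift's spread among the counted steps, not a model's error; at 0.7 kcal/mol the margin is over half of the median's 1.2 kcal/mol: the rule says which way the barrier shifts rather than how far. Worked through for this step, 13.7 kcal/mol plus 1.2 kcal/mol equals 14.9 kcal/mol; computed in the conductor-like model of toluene, the barrier is 15.3 kcal/mol; the two lie 0.4 kcal/mol apart, inside the margin; the barrier in the gas phase, left as it is, lies 1.6 kcal/mol from the value computed in the conductor-like model of toluene.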